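`CC(C)O/[CH:2]=[CH:4]\[O:6][CH2:9][CH:3]=[CH2:1]`

The isopropoxy group stands on C2 of the starting ether `CC(C)O/[CH:2]=[CH:4]\[O:6][CH2:9][CH:3]=[CH2:1]`, and C2 is one end of the double bond between C2 and C4. C2 also carries one hydrogen. At the other end of that double bond, C4 carries one hydrogen and O6. As drawn, O6 and the isopropoxy oxygen stand on the same side of this double bond. O6 is bonded to C9, a methylene group. C9 is joined to C3, which carries one hydrogen and is double-bonded to C1, a bare methylene end. Read from C2 to C1, the six atoms C2, C4, O6, C9, C3 and C1 make an open chain with a double bond at each end. The isopropyl part lies outside this chain, attached through its oxygen to C2.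

The two ends of the chain are the atoms that become joined: C2-C1 forms, and O6-C9 breaks in the same step. At the transition state these six atoms form a ring, in the chair shape. C4-O6 rises to a double bond and C9-C3 rises to a double bond, while C2-C4 drops to a single bond and C3-C1 drops to a single bond.

The product `CC(C)O[C@@H:2]([CH2:1][CH:3]=[CH2:9])[CH:4]=[O:6]` is an aldehyde. C4 is now the aldehyde carbon, with O6 as its oxygen and with its one hydrogen in place. C2 keeps the isopropoxy group and its hydrogen, and it now bears four different groups: that hydrogen, the isopropoxy group, C4 and C1. The three-carbon piece has moved from oxygen to carbon and is attached through its other end. C1 is now a methylene group on C2, and C9 is the bare methylene end, double-bonded to C3. The isopropoxy oxygen is the one ether oxygen left in the product.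

51 reactions that we have computed ourselves make up a card of this reaction's class: each, as drawn, a Claisen-type [3,3]-sigmatropic rearrangement of an allyl vinyl or allyl aryl ether, sulfide or amine, each with a path that joins its two ends; all of them are computed here along the path that passes through a chair-shaped saddle point, start from a 1-substituted allyl vinyl ether, and vary in the (Z) group on the end carbon of the vinyl part. Energies are electronic energies at ωB97M-V/def2-TZVP//B3LYP-D3(BJ)/def2-SVP in the gas phase; a barrier counts from the minimum at the reactant end of the path. On the card the middle eight tenths of the barriers run from 29.6 kcal/mol to 32.0 kcal/mol, around a median of 31.1 kcal/mol. As an estimate for a member left out, the median of the others has a mean absolute error of 0.8 kcal/mol; for 94% of the members it lies within two kcal/mol. Left out in its turn, this reaction is given 31.2 kcal/mol. The calculation gives a barrier of 29.6 kcal/mol. That lies at the lower edge of the span of the card's middle eight tenths. At 1.6 kcal/mol too high, the estimate's miss is larger than the card's mean error of 0.8 kcal/mol. At the saddle point, for C2-C1 the card's middle eight tenths run from 2.38 Å to 2.48 Å, the card's estimate is 2.42 Å, the calculated length 2.48 Å; for O6-C9 the card's middle eight tenths run from 1.93 Å to 2.01 Å, the card's estimate is 1.98 Å, the calculated length 2.01 Å. By how far its bonds have changed, this is a central transition state.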